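Let us write the ethyl member on the board: `CC(C)/[CH:5]=[S+:2]/[O-:3].CC[C:1](C)=[CH2:9]>>CC[C@:1]1(C)[C@H:5](C(C)C)[S:2][O:3][CH2:9]1`. We read the left side atom by atom. In `CC(C)/[CH:5]=[S+:2]/[O-:3]`, C5 carries an isopropyl group and one hydrogen and is bonded to S2, which in turn bears O3. S2 has the formal plus charge and O3 the formal minus charge. In the alkene `[CH2:9]=[C:1](C)CC`, C9 is a plain methylene end, while C1 carries a methyl group and an ethyl group. Two bonds form, C5-C1 and O3-C9. The drawn product is a five-membered ring holding one sulfur and one oxygen.

Now we make our one change: the ethyl group on C1 is replaced by a difluoromethyl group, giving the alkene `[CH2:9]=[C:1](C)C(F)F`. Everything else stays as drawn. The varied group sits directly on C1, an atom that gains a bond, and the two fluorine atoms sit on the carbon attached to C1.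

What would one expect from these drawings? The forecaster reasoned that O3 would attack C9 and would leave negative character on C1. It reasoned that the two fluorine atoms would pull density away from C1 and would stabilise that build-up. The forecaster expected the ethyl group to push density in and to make the oxygen-to-carbon bond harder to form. From this one would expect the difluoromethyl member to have the lower barrier. The forecaster reasoned that the pull would act through one saturated carbon, and it guessed a figure for the gap.

Unless something else is named, an energy here is an electronic energy at ωB97M-V/def2-TZVP on geometries from B3LYP-D3(BJ)/def2-SVP in the gas phase, and a barrier is counted from the separated molecules. On the direction of the effect, the blind forecast that the difluoromethyl member would have the lower barrier holds: the barrier in electronic energy above the separated molecules at ωB97M-V/def2-TZVP//B3LYP-D3(BJ)/def2-SVP in the gas phase for the difluoromethyl member, 21.9 kcal/mol, is lower than that for the ethyl member, 24.1 kcal/mol. The blind forecast of 2.0 kcal/mol for the gap by which the difluoromethyl member would lie below the other, both barriers taken in electronic energy above the separated molecules at ωB97M-V/def2-TZVP//B3LYP-D3(BJ)/def2-SVP in the gas phase, came out 0.2 kcal/mol too small, which counts as a hit. For our one change on C1, the calculation finds that the barrier in electronic energy above the separated molecules at ωB97M-V/def2-TZVP//B3LYP-D3(BJ)/def2-SVP in the gas phase of the difluoromethyl member lies 2.2 kcal/mol below that of the ethyl member.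

Now we go to each transition state. By bond order is meant the Wiberg bond order in the IAO basis, at B3LYP-D3(BJ)/def2-SVP. The bond to ask about is C5-C1, which ends on the atom carrying the varied group, and beside it O3-C9. C5-C1 and O3-C9 are about equally far along at the transition state of the ethyl member, and O3-C9 and C5-C1 are about equally far along at the transition state of the difluoromethyl member. Setting the pair side by side, the two members are about the same in the mean share of their change in bond order that the two forming bonds have made, the share of its change in bond order that C5-C1 has made and the share of its change in bond order that O3-C9 has made, all at the transition state. How evenly do the two bonds change? The synchronicity at the transition state of the ethyl member, 1.00, is larger than that at the transition state of the difluoromethyl member, 0.94. Where on the path does each saddle point stand? The transition state is early in both members.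

And where does the step end? In the calculation, the reaction energy in electronic energy between the separate, relaxed molecules of the two sides at ωB97M-V/def2-TZVP//B3LYP-D3(BJ)/def2-SVP in the gas phase for the ethyl member, -31.3 kcal/mol, is higher than that for the difluoromethyl member, -32.6 kcal/mol. We close with the method behind the geometries: the barrier in electronic energy above the separated molecules at B3LYP-D3(BJ)/def2-SVP in the gas phase for the ethyl member, 12.5 kcal/mol, is higher than that for the difluoromethyl member, 9.5 kcal/mol.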